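`CO[C:4]1=[CH:1][CH:8]=[CH:9]C1.FC(F)C[CH:6]=[O:7]`

Six atoms make up the ring in which the bonds change at the saddle point, C4, C1, C8, C9, O7 and C6, and they belong to the reaction `CO[C:4]1=[CH:1][CH:8]=[CH:9]C1.FC(F)C[CH:6]=[O:7]>>CO[C@@:4]12C[C@@H:9]([CH:8]=[CH:1]1)[O:7][C@@H:6]2CC(F)F`. The step drawn here, read from left to right, is a hetero-Diels-Alder reaction of a diene with a heterodienophile.

Which bonds must change? The five-membered carbon ring carries the methoxy group on C4, and C4 and C9 are the two ends of its diene. The aldehyde brings C6 and O7, with a difluoroethyl chain on C6. Two bonds form, C4-C6 and C9-O7. C1-C8 rises to a double bond. C4-C1 drops to a single bond, C8-C9 drops to a single bond and C6-O7 drops to a single bond.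

Where does the geometry of this step come from? The saddle point, an exo transition state, and the minima on both sides were optimised at B3LYP-D3(BJ)/def2-SVP in the gas phase. Every other level here is a single point on those geometries.

What does a change of level do to the barrier of this step, and which way does each shift go? What follows is electronic energy at B3LYP-D3(BJ)/def2-SVP in the gas phase, with each barrier counted from the separated molecules, wherever nothing else is named.

Begin with the level that keeps the basis set of the reference. With B3LYP-D3(BJ)/def2-SVP as the reference, B3LYP/def2-SVP//B3LYP-D3(BJ)/def2-SVP gives a barrier, counted from the separated molecules, that is 8.3 kcal/mol higher, in electronic energy in the gas phase.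

Two levels then keep the functional of the reference and change the basis set. With B3LYP-D3(BJ)/def2-SVP as the reference, B3LYP-D3(BJ)/6-31G(d)//B3LYP-D3(BJ)/def2-SVP gives a barrier, counted from the separated molecules, that is 1.3 kcal/mol lower, in electronic energy in the gas phase. With B3LYP-D3(BJ)/def2-SVP as the reference, B3LYP-D3(BJ)/def2-TZVP//B3LYP-D3(BJ)/def2-SVP gives a barrier, counted from the separated molecules, that is 4.5 kcal/mol higher, in electronic energy in the gas phase.

Two levels then carry another functional. With B3LYP-D3(BJ)/def2-SVP as the reference, ωB97M-V/def2-TZVP//B3LYP-D3(BJ)/def2-SVP gives a barrier, counted from the separated molecules, that is 4.2 kcal/mol higher, in electronic energy in the gas phase. With B3LYP-D3(BJ)/def2-SVP as the reference, ωB97X-D/def2-SVP//B3LYP-D3(BJ)/def2-SVP gives a barrier, counted from the separated molecules, that is 3.0 kcal/mol higher, in electronic energy in the gas phase.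

How high, then, is the barrier at each level? On the geometries optimised at B3LYP-D3(BJ)/def2-SVP, the saddle point's and those of the minima on both sides, the barrier in electronic energy above the separated molecules in the gas phase comes to 18.6 kcal/mol at B3LYP-D3(BJ)/def2-SVP, 26.9 kcal/mol at B3LYP/def2-SVP, 17.3 kcal/mol at B3LYP-D3(BJ)/6-31G(d), 23.1 kcal/mol at B3LYP-D3(BJ)/def2-TZVP, 22.8 kcal/mol at ωB97M-V/def2-TZVP and 21.6 kcal/mol at ωB97X-D/def2-SVP.

What separates the two sides of the drawn equation, level by level in that same order? The calculation arrives at a reaction energy of -7.9 kcal/mol at B3LYP-D3(BJ)/def2-SVP in the gas phase, in electronic energy, between the separate, relaxed molecules of the two sides and at a reaction energy of -0.3 kcal/mol at B3LYP/def2-SVP//B3LYP-D3(BJ)/def2-SVP in the gas phase, in electronic energy, between the separate, relaxed molecules of the two sides. Next stand a reaction energy of -9.0 kcal/mol at B3LYP-D3(BJ)/6-31G(d)//B3LYP-D3(BJ)/def2-SVP in the gas phase, in electronic energy, between the separate, relaxed molecules of the two sides and a reaction energy of -1.9 kcal/mol at B3LYP-D3(BJ)/def2-TZVP//B3LYP-D3(BJ)/def2-SVP in the gas phase, in electronic energy, between the separate, relaxed molecules of the two sides. The closing pair is a reaction energy of -10.9 kcal/mol at ωB97M-V/def2-TZVP//B3LYP-D3(BJ)/def2-SVP in the gas phase, in electronic energy, between the separate, relaxed molecules of the two sides and a reaction energy of -12.5 kcal/mol at ωB97X-D/def2-SVP//B3LYP-D3(BJ)/def2-SVP in the gas phase, in electronic energy, between the separate, relaxed molecules of the two sides.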